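The acetoxy member is `CC(=O)Oc1ccc(-[c:6]2[n:8][s:1][c:4](=O)[o:2]2)o1>>CC(=O)Oc1ccc([C:6]#[N+:8][S-:1])o1.O=[C:4]=[O:2]`, and the 3,5-difluorophenyl member is `O=[c:4]1[o:2][c:6](-c2ccc(-c3cc(F)cc(F)c3)o2)[n:8][s:1]1>>O=[C:4]=[O:2].Fc1cc(F)cc(-c2ccc([C:6]#[N+:8][S-:1])o2)c1`. As drawn, from left to right, either reaction is a loss of carbon dioxide from a 1,3,4-oxathiazol-2-one to a nitrile sulfide.

Both members share one reacting core, a five-membered ring of one sulfur, one nitrogen, one oxygen and two carbons. Read around the ring, the atoms run S1, C4, O2, C6, N8 and back to S1. C4 carries a carbonyl oxygen outside the ring, and C6 carries a furan ring through one of the furan carbons next to the furan oxygen. In both members, two bonds break, C6-O2 and S1-C4, and no new bond forms. C6-N8 is drawn double in the reactant and triple in the product. C4-O2 is drawn single in the reactant and double in the product. S1 stays bonded to N8, and C6 stays bonded to the furan ring.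

The one change sits on the other furan carbon next to the furan oxygen. In the acetoxy member, this carbon bears an acetyl group through an oxygen atom. In the 3,5-difluorophenyl member, it bears a benzene ring through a carbon atom, with fluorine on both positions meta to that link. The furan ring lies between the changed group and C6, so the group stands on no reacting atom and on no neighbour of one.

Each reaction gives carbon dioxide, built from C4, O2 and the carbonyl oxygen. The second product keeps the substituted furan on C6, followed by the chain C6, N8, S1, with a formal positive charge on N8 and a formal negative charge on S1.

Which barrier is the lower is said only for gaps over 1.0 kcal/mol; both members' barriers are counted from the reactant at its lowest located minimum; all barriers here are electronic energies from one level, B3LYP-D3(BJ)/def2-SVP; no structure is optimised anew in the solvent model: the geometries are the gas-phase ones. In the gas phase, the acetoxy member has a barrier of 34.7 kcal/mol and the 3,5-difluorophenyl member one of 35.4 kcal/mol; the gap, 0.7 kcal/mol, is too close to call. In a conductor-like polarizable continuum model of toluene the barrier is 33.8 kcal/mol for the acetoxy member and 35.5 kcal/mol for the 3,5-difluorophenyl member: the acetoxy member has the lower barrier, by 1.7 kcal/mol. Going from the gas phase to the conductor-like model of toluene, the barrier of the acetoxy member moves by -0.9 kcal/mol, that of the 3,5-difluorophenyl member by +0.1 kcal/mol; with its sign, as the 3,5-difluorophenyl member's barrier less the acetoxy member's, the gap reads +0.7 kcal/mol and then +1.7 kcal/mol: a move of 1.0 kcal/mol. Taking the counted pairs of the class together, 189 pairs of 157 reactions, barriers move by 0.5 kcal/mol in the median, gaps by 0.3 kcal/mol, each taken without its sign; in eight of ten pairs the gap moves by 0.6 kcal/mol at most; where the gap is called in the gas phase, in 73 pairs, the order holds in the conductor-like model of toluene in 63, turns in none and is too close to call in 10; the count takes in this pair too. With a further pair of the class in view, the estimate of the gap in the conductor-like model of toluene is the gap in the gas phase, to within 0.6 kcal/mol in eight cases of ten; a single barrier moves further, though by less than twice as much: 0.5 kcal/mol in the median against 0.3 kcal/mol; none of these numbers says how accurate the continuum model is. With 1.0 kcal/mol, the move of this pair's gap lies beyond the allowance of 0.6 kcal/mol; too close to call in the gas phase, the pair's order is called in the conductor-like model of toluene: the acetoxy member has the lower barrier.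

How often such an estimate holds was counted on some computed cases of the class; for further cases it may hold less often.

With the geometries unchanged, a better level, ωB97M-V/def2-TZVP, gives gas-phase barriers of 41.6 kcal/mol for the acetoxy member and 43.9 kcal/mol for the 3,5-difluorophenyl member. By those values the acetoxy member has the lower barrier.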